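Groups at the reacting atoms, straight off the drawing: `Fc1c(F)c(F)c([C:4]#[CH:1])c(F)c1F.C[BH:8]C>>C[B:8](C)[C:4](c1c(F)c(F)c(F)c(F)c1F)=[CH2:1]`. The step drawn here, read from left to right, is a hydroboration of an alkyne by a free monomeric borane, boron and hydrogen adding to one side over four centres.

Left side, molecule one: pentafluorophenylacetylene. C4 is the alkyne carbon bonded to the ring, and C1 is the end carbon, which carries one hydrogen of its own. The ring is a benzene ring of six carbons: five bear fluorine, and the sixth bears C4, with fluorine on both of its ring neighbours. Left side, molecule two: dimethylborane. B8 carries two methyl groups and H8, which makes three substituents on boron.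

Right side, one molecule: an alkene with the dimethylboryl group and the pentafluorophenyl ring on the same carbon, C4. Two bonds form. C4-B8 joins boron to the ring-bearing carbon, and C1-H8 puts the hydrogen from boron on the end carbon. One bond breaks, B8-H8, as H8 passes from B8 to C1. C4-C1 is drawn triple on the left and double on the right.

On the product side, C1 is a methylene end with two hydrogens: the former H8 and the one it carried on the left. C4 has three neighbours: B8, the ring carbon and C1. B8 now has the two methyl groups and C4 as its substituents, and no hydrogen.

Both levels are run on one set of geometries, from B3LYP-D3(BJ)/def2-SVP; the energies are electronic, in the gas phase; a reaction energy is the difference between the separate, relaxed molecules of the two sides. This step's reaction energy is -55.2 kcal/mol at B3LYP-D3(BJ)/def2-SVP and -52.4 kcal/mol at ωB97M-V/def2-TZVP; the shift is +2.8 kcal/mol. Over 155 counted steps of this class, the same change of level shifts the reaction energy by +3.7 kcal/mol in the median, by +2.9 kcal/mol to +4.3 kcal/mol in eight of ten; this step, one of those counted, lies under that span. On a further step of the class, add 3.7 kcal/mol to the value at B3LYP-D3(BJ)/def2-SVP, and the result estimates that step's reaction energy at ωB97M-V/def2-TZVP, with a margin of 0.8 kcal/mol, that span's farthest reach from its median; that margin is on the change of level alone. This step by the rule: -55.2 kcal/mol plus 3.7 kcal/mol comes to -51.5 kcal/mol; the value computed at ωB97M-V/def2-TZVP is -52.4 kcal/mol; the difference, 0.9 kcal/mol, is outside the margin; without the median shift the two values lie 2.8 kcal/mol apart.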